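Start with the groups on the five-membered ring of the reactant, and keep the drawing in front of you: `C[c:6]1[n:1][c:9](N)[c:2](C)[n:7]1C>>C[C:6]1=[N:1][C:9]1(N)/[C:2](C)=[N:7]/C`. The bonds that change in this step: a carbon-carbon bond forms, an aromatic carbon-nitrogen bond breaks, two aromatic carbon-nitrogen bonds become double bonds, an aromatic carbon-carbon bond becomes a single bond and an aromatic carbon-nitrogen bond becomes a single bond; the members of its class, steps that start from one molecule, drawn from two public data sets and recomputed here, share this pattern. The sorting looks at the changing bonds and at which of them share an atom, at nothing beyond in the molecule; the members hold up to 9 non-hydrogen atoms.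

What sits where? You walk the ring as C6, N1, C9, C2, N7 and back to C6. Methyl groups stand on C6, C2 and N7, an amino group stands on C9, and N1 carries no substituent. Which atoms meet? C9 and C6 are the two neighbours of N1, and C9-C6 forms between them. N7-C6 breaks, and the ring opens. What about the remaining bonds of the ring? C9-C2 drops to a single bond, C9-N1 drops to a single bond, N7-C2 rises to a double bond and C6-N1 rises to a double bond.

What is new in the product? You now have a three-membered ring of C6, N1 and C9. C9 now bears four non-hydrogen neighbours, the amino nitrogen and C2 beside its two ring partners, and C6 bears its methyl group on the ring double bond. Outside the ring, C2 and N7 each bear a methyl group, joined by their new double bond.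

Both barriers count from the minimum at the reactant end of the path, at B3LYP-D3(BJ)/def2-SVP in the gas phase, with geometries and harmonic frequencies of that level; in this class one molecule passes through the saddle point. Vibrations keep half a quantum each even at absolute zero: the zero-point energy; its change on the way to the saddle point goes into the barrier. A correction of -4.2 kcal/mol leads from this step's barrier of 99.7 kcal/mol in electronic energy to 95.5 kcal/mol with zero-point energy. 51 steps of the class are counted: their median correction is -3.8 kcal/mol, and four of five run from -4.5 kcal/mol to -3.1 kcal/mol; this step's correction lies inside that range. To estimate a further step of this class, take 3.8 kcal/mol off its electronic barrier and expect to be within 0.7 kcal/mol, as for at least four in five counted steps. Here: 99.7 kcal/mol less 3.8 kcal/mol leaves 95.9 kcal/mol, against 95.5 kcal/mol computed: 0.4 kcal/mol apart, inside the margin.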